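Start with me at the reactant end of the path, where every bond still stands as drawn. Here is the whole step, with labels on the atoms that matter: `CC[C:3](/[CH:6]=[N:8]/C(F)(F)F)=[N+:4]=[N-:5]>>CC[c:3]1[cH:6][n:8](C(F)(F)F)[n:5][n:4]1`. As drawn, from left to right, this step is a ring closure of an alpha-diazoimine to a 1,2,3-triazole.

Take the left side apart, atom by atom. C3 carries the ethyl group and is doubly bonded to N4. N4 carries the positive formal charge and is doubly bonded to N5, the terminal nitrogen, which carries the negative formal charge. Those two nitrogens make up the diazo unit. C3 also holds C6, a carbon with one hydrogen, and C6 is doubly bonded to N8. N8 in turn bears the trifluoromethyl group. Follow the chain from N5 through N4, C3 and C6 and you arrive at N8.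

Now the right side. The product has a five-membered ring of three nitrogens and two carbons. The ethyl group stays on C3, the trifluoromethyl group stays on N8, and C6 keeps its hydrogen. You can read off what must happen: N8-N5 forms, the new bond that closes the ring. Around the ring, C6-C3 gains double-bond character, and N8-C6 and C3-N4 each drop to a single bond. No bond breaks in this step. The formal charges on N4 and N5 are gone on the right.

That is what the drawing gives you; from here on you need the calculation. Let me fix the terms for you. The level is B3LYP-D3(BJ)/def2-SVP in the gas phase, the energies are given in electronic energy and a barrier is counted from the minimum at the reactant end of the path, unless something else is named. The bond orders are of Wiberg's kind, in the IAO basis and the charges are IAO charges.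

Keep your eye on the two ends of the chain, N8 and N5. How far apart do they stand on the climb? The point at 24% of the stretch of the path in which the bonds change has an electronic energy at B3LYP-D3(BJ)/def2-SVP in the gas phase of 9.1 kcal/mol above the minimum at the reactant end of the path, with 2.30 Å for N8-N5 (bond order 0.26).

Next, the pass itself. Where does the transition state lie? The transition state is reached at 41% of the stretch of the path in which the bonds change. Is this transition state early or late? Early or late is judged here by the bond order: the forming bond has come 29% of its way at the transition state (early under 40%, late over 60%), which makes it early; the place on the way, in per cent of the stretch, is a second measure. And how high is the pass? The calculation finds a barrier that comes to 9.7 kcal/mol above the minimum at the reactant end of the path, in electronic energy at B3LYP-D3(BJ)/def2-SVP in the gas phase. Beside it stands a barrier that comes to 11.1 kcal/mol above the minimum at the reactant end of the path, in electronic energy at ωB97M-V/def2-TZVP//B3LYP-D3(BJ)/def2-SVP in the gas phase. The path runs in one stage.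

Stay with N8 and N5 for one more point, beyond the transition state. The point at 50% of the stretch of the path in which the bonds change has an electronic energy at B3LYP-D3(BJ)/def2-SVP in the gas phase of 9.5 kcal/mol above the minimum at the reactant end of the path, with 2.01 Å for N8-N5 (bond order 0.48). The point at 50% of that stretch is not the path's end: its energy stands 20.6 kcal/mol above the minimum at the product end of the path. The step as drawn comes out with a reaction energy of -11.1 kcal/mol between the minima at the two ends of the path, in electronic energy at B3LYP-D3(BJ)/def2-SVP in the gas phase.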